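`C/[C:9](=[N:5]\N)[CH:3]=[C:8]=O`

You have four bonds to follow, N5-C8, C3-C8, C9-C3 and C9-N5, in this reaction: `C/[C:9](=[N:5]\N)[CH:3]=[C:8]=O>>C[C:9]1=[CH:3][C:8](=O)[N:5]1N`. The steps of one class all share one pattern of changing bonds between the same elements; in this step a carbon-nitrogen bond forms, a carbon-carbon single bond becomes a double bond, a carbon-carbon double bond becomes a single bond and a carbon-nitrogen double bond becomes a single bond; the members are steps that start from one molecule, taken from a public data set and computed anew. In the steps of one class the same bonds change and the same ones share an atom; the members have at most 9 non-hydrogen atoms. What is the reactant? It is an open chain, a ketene joined to a hydrazone. C8 is the ketene carbon: it carries the oxygen by a double bond and is double-bonded to C3. C3 bears one hydrogen and is linked to C9. C9 carries a methyl group and is double-bonded to N5. N5 carries an amino group, drawn on the same side of C9-N5 as the methyl group. Which new bond does the step make? N5-C8 forms, joining the hydrazone nitrogen to the ketene carbon. What happens to the other three bonds? C3-C8 drops to a single bond, C9-C3 rises to a double bond, and C9-N5 drops to a single bond. At the saddle point, the reacting atoms N5, C8, C3 and C9 form a ring of four atoms. The product, `C[C:9]1=[CH:3][C:8](=O)[N:5]1N`, is new in its four-membered ring, a cyclic amide whose amide bond is N5-C8 and whose carbon-carbon double bond is C9-C3. Both barriers count from the minimum at the reactant end of the path, at B3LYP-D3(BJ)/def2-SVP in the gas phase, with geometries and harmonic frequencies of that level; in this class one molecule passes through the saddle point. No vibration is ever at rest; what all of them keep at absolute zero is the zero-point energy, and its change enters the barrier. -0.2 kcal/mol: that is the correction of this step, whose barrier is 16.2 kcal/mol in electronic energy and 16.0 kcal/mol with zero-point energy. 212 steps of the class are counted: their median correction is -1.3 kcal/mol, and four of five run from -2.0 kcal/mol to -0.8 kcal/mol; this step's correction lies over that range. For a further step of the class: its electronic barrier less 1.3 kcal/mol, margin 0.7 kcal/mol: enough in at least four of five counted steps. Here: 14.9 kcal/mol with the median correction, 16.0 kcal/mol by the calculation: 1.1 kcal/mol apart, outside the margin.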